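`CC(=O)OC[C@@H]1[C@@H](C)[C@@H:8]2[CH:6]=[CH:9][C@H:2]1[C:5](=O)[O:1]2`

What becomes of the bonds C2-C5 and C8-O1 in `CC(=O)OC[C@@H]1[C@@H](C)[C@@H:8]2[CH:6]=[CH:9][C@H:2]1[C:5](=O)[O:1]2>>O=[C:5]=[O:1].CC(=O)OC[C@@H]1[C@@H](C)[CH:8]=[CH:6][CH:9]=[CH:2]1`?

As drawn, from left to right, this step is a retro-Diels-Alder loss of carbon dioxide from the bicyclic adduct of a 2-pyrone and an alkene.

C2-C5 and C8-O1 break, and the drawing has no new bond between atoms that stood apart. The reactant `CC(=O)OC[C@@H]1[C@@H](C)[C@@H:8]2[CH:6]=[CH:9][C@H:2]1[C:5](=O)[O:1]2` is a bicyclic lactone with C2 and C8 as its bridgeheads, and three bridges of two atoms each link them. One bridge is the alkene of C6 and C9, with C9 on C2 and C6 on C8. The second is the lactone unit, with the carbonyl carbon C5 on C2 and the ring oxygen O1 on C8. The third is a pair of saturated ring carbons: the one on C2 bears an acetoxymethyl group, an acetate ester held by a methylene, and the one on C8 bears a methyl group. C2 and C8 each carry one hydrogen, and C5 carries a carbonyl oxygen beside O1.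

With both bonds cut, C5, O1 and that carbonyl oxygen leave as carbon dioxide, `O=[C:5]=[O:1]`, and O1-C5 rises to a double bond. The second product, `CC(=O)OC[C@H]1[CH:2]=[CH:9][CH:6]=[CH:8][C@@H]1C`, is a cyclohexadiene with six carbons in its ring and two ring double bonds. C2-C9 rises to a double bond, C6-C8 rises to a double bond, and C9-C6 drops to a single bond. C2 and C8, stereocentres in the reactant, are alkene carbons in the diene.

The geometries come from B3LYP-D3(BJ)/def2-SVP and stay the same at both levels; electronic energies in the gas phase are used throughout; reaction energies are differences between the separate, relaxed molecules of the two sides. From B3LYP-D3(BJ)/def2-SVP to ωB97M-V/def2-TZVP this step's reaction energy goes from -2.6 kcal/mol to -1.9 kcal/mol; that is a shift of +0.7 kcal/mol. Within the class, over 384 counted steps, shifts run from +0.7 kcal/mol to +2.7 kcal/mol in eight cases of ten, with a median of +1.5 kcal/mol; among those counted, this step lies at the lower end of that span. Given a further step of the class, add 1.5 kcal/mol to the value at B3LYP-D3(BJ)/def2-SVP, and the result estimates its reaction energy at ωB97M-V/def2-TZVP, usually to within 1.2 kcal/mol (how far the span above reaches from its median); the margin is on the shift between the two levels alone, not on how accurate either level is. This step by the rule: -2.6 kcal/mol plus 1.5 kcal/mol comes to -1.1 kcal/mol; the calculation at ωB97M-V/def2-TZVP has -1.9 kcal/mol; the difference, 0.8 kcal/mol, is inside the margin.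

How often such an estimate holds was counted on some computed cases of the class; for further cases it may hold less often.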